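Groups as drawn: in `CC(C)C[C:5](=[CH2:9])[CH2:8][S@@+:2](C)[CH2-:1]`, C5 carries an isobutyl group and a double bond to the methylene end C9, and its remaining partner, C8, is a methylene bonded to S2. S2 has a formal positive charge and carries a methyl group, and beside it stands C1, a methylene with a formal negative charge. The other side is `CC(C)C[C:5]([CH2:9][CH2:1][S:2]C)=[CH2:8]`. As drawn, from left to right, this step is a [2,3]-sigmatropic rearrangement of an allylic sulfonium or ammonium ylide.

The left molecule is neutral overall, its two formal charges sitting on the neighbouring atoms S2 and C1, and S2 is drawn with a defined configuration. The right molecule is an open-chain sulfide with an alkene and carries no formal charge. Its sulfur S2 has two carbon partners, the methyl carbon and C1, and no configuration is marked there. New on the product side is C9-C1; gone is C8-S2. C5-C8 rises to a double bond and C9-C5 drops to a single bond, so C8 is now the methylene end of the alkene. C9 and C1 are two adjacent methylenes linking C5 to S2. At the transition state the reacting atoms C1, S2, C8, C5 and C9 form a ring of five atoms.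

Each reaction energy is taken between the reactant and the product, each at its lowest located minimum; electronic energies in the gas phase are used throughout; one set of geometries, optimised at B3LYP-D3(BJ)/def2-SVP, serves both levels. This step's reaction energy reads -55.5 kcal/mol at B3LYP-D3(BJ)/def2-SVP and -49.6 kcal/mol at B3LYP-D3(BJ)/def2-TZVP; the shift is +5.9 kcal/mol. Over 43 counted steps of this class, the median shift is +5.6 kcal/mol, with eight of ten between +1.6 kcal/mol and +6.2 kcal/mol; among those counted, this step lies inside that span. As to a further step of the class, add 5.6 kcal/mol to the value at B3LYP-D3(BJ)/def2-SVP, and the result estimates that step's reaction energy at B3LYP-D3(BJ)/def2-TZVP; 4.0 kcal/mol is the margin, as far as that span reaches from the median; the margin is on the shift between the two levels alone, not on how accurate either level is. Applied to this step, the rule turns -55.5 kcal/mol into -49.9 kcal/mol (plus 5.6 kcal/mol), where B3LYP-D3(BJ)/def2-TZVP gives -49.6 kcal/mol; the difference, 0.3 kcal/mol, is inside the margin.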